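`C[Si](C)(C)O[C@@H:2]([O:6][CH:9]=[CH2:5])[CH:4]=[CH2:1]`

Six atoms make up the ring in which the bonds change: C1, C4, C2, O6, C9 and C5, strung along an open chain whose two ends, C1 and C5, are the atoms that meet. The starting material is `C=CO[C@@H](C=C)O[Si](C)(C)C`, and with its reacting atoms labelled it is `C[Si](C)(C)O[C@@H:2]([O:6][CH:9]=[CH2:5])[CH:4]=[CH2:1]`. The busy centre is C2, a carbon carrying one hydrogen and three different groups: the trimethylsilyloxy group, the oxygen O6, and a vinyl group made of C4 and C1. O6 links C2 to a second vinyl group, made of C9 and C5. C2 is the one stereocentre in the molecule. The trimethylsilyloxy group is the one substituent on the chain of reacting atoms, and it sits directly on C2. C1 and C5 are both bare methylene ends.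

In the reaction, C5-C1 forms and O6-C2 breaks. C9-O6 rises to a double bond and C2-C4 rises to a double bond, while C5-C9 drops to a single bond and C4-C1 drops to a single bond.

The product is `C[Si](C)(C)O/[CH:2]=[CH:4]\[CH2:1][CH2:5][CH:9]=[O:6]`, an open chain of five carbons running C2, C4, C1, C5, C9. O6 and C9 are now the aldehyde group at one end of that chain. The trimethylsilyloxy group stays on C2, which has become a carbon of the new double bond, so the other end is a silyl enol ether. As drawn, the oxygen on C2 and the carbon chain on C4 stand on the same side of that double bond. C1 and C5 are now two neighbouring methylene groups between the two ends, and the stereocentre at C2 is gone.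

This reaction's class has a card, which rests on 41 reactions of our own computing; each is, as drawn, a Claisen-type [3,3]-sigmatropic rearrangement of an allyl vinyl or allyl aryl ether, sulfide or amine, and has a path that joins its two ends; all of them are computed here along the path that passes through a chair-shaped saddle point and forms the new stereogenic double bond in the (Z) form, and start from a 4-substituted allyl vinyl ether. At ωB97M-V/def2-TZVP//B3LYP-D3(BJ)/def2-SVP in the gas phase, all energies are electronic; a barrier counts from the minimum at the reactant end of the path. The card's median barrier is 29.2 kcal/mol, and eight of ten of its barriers lie between 26.7 kcal/mol and 30.9 kcal/mol. How far such an estimate carries, the members show: left out in turn and given the median of the others, they are missed by 1.4 kcal/mol on the mean; for 78% of them the estimate lies within two kcal/mol. For this reaction the estimate, the median of the other members, is 29.0 kcal/mol. The barrier from the calculation itself is 30.4 kcal/mol. This barrier lies inside the span in which eight of ten of the card's barriers lie. The estimate missed by 1.4 kcal/mol, too low; that is about as large as the card's mean error of 1.4 kcal/mol. At the saddle point, C5-C1 measures 2.36 Å to 2.49 Å in eight of ten of the card's reactions, 2.44 Å by the card's estimate and 2.51 Å in the calculation; O6-C2 measures 1.90 Å to 1.97 Å in eight of ten of the card's reactions, 1.95 Å by the card's estimate and 2.01 Å in the calculation. By how far its bonds have changed, this is a central transition state.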